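The cyclopropyl member, as drawn: `C/[N+:3]([O-:9])=[CH:4]/C1CC1.FC(F)C[C:2]#[CH:6]>>C[N:3]1[O:9][C:2](CC(F)F)=[CH:6][C@@H:4]1C1CC1`. The vinyl member, as drawn: `C=C/[CH:4]=[N+:3](/C)[O-:9].FC(F)C[C:2]#[CH:6]>>C=C[C@@H:4]1[N:3](C)[O:9][C:2](CC(F)F)=[CH:6]1`. One class holds both reactions shown: taken from left to right as drawn, either one is a 1,3-dipolar cycloaddition of a nitrone to an alkyne.

One group changes between the two drawings: the cyclopropyl member has a cyclopropyl group on C4, and the vinyl member has a vinyl group there. The left-hand side of each reaction holds two separate molecules. One is the nitrone: C4 is doubly bonded to N3, and N3 also carries a methyl group and O9, with a positive formal charge on N3 and a negative one on O9. The other is the alkyne: C6 and C2 share a triple bond, C6 carries a hydrogen and C2 a difluoroethyl group. The right-hand side holds one molecule with a five-membered ring made of C4, N3, O9, C2 and C6. Two bonds are new there: C4-C6 forms and O9-C2 forms. C4-N3 drops to a single bond, and C6-C2 drops to a double bond. The formal charges on N3 and O9 are gone. The changed group sits directly on C4 on both sides, and C4 is one of the atoms whose bonds change. On the right-hand side C4 is a ring atom.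

The level B3LYP-D3(BJ)/def2-SVP and electronic energy are common to the four reaction energies; both reaction energies are defined alike: the difference between the separate, relaxed molecules of the two sides, with the left-hand side subtracted; in the solvent model no structure is relaxed again: reactants and products stand as optimised in the gas phase; which member has the lower, that is the more negative, reaction energy is said only for differences above 1.0 kcal/mol. Taken in the gas phase, the reaction energy is -51.3 kcal/mol in the cyclopropyl member's case and -44.6 kcal/mol in the vinyl member's; the two differ by 6.7 kcal/mol, with the cyclopropyl member the lower. In a conductor-like polarizable continuum model of toluene, -47.9 kcal/mol is computed as the reaction energy of the cyclopropyl member, -41.4 kcal/mol as that of the vinyl member, so that the cyclopropyl member lies 6.5 kcal/mol lower. The difference, the vinyl member's reaction energy less the cyclopropyl member's, is what a formal exchange would cost or give: the vinyl member's reaction forwards together with the cyclopropyl member's backwards. From the gas phase to the conductor-like model of toluene, +3.4 kcal/mol is the shift of the cyclopropyl member's reaction energy and +3.2 kcal/mol that of the vinyl member's; the difference was +6.7 kcal/mol and becomes +6.5 kcal/mol: a change of 0.2 kcal/mol. For 301 pairs from 307 reactions of the class, one reaction energy shifts by 2.9 kcal/mol and a pair's difference by 0.2 kcal/mol (median sizes); in eight pairs out of ten the difference changes by 0.5 kcal/mol at most; ranking is possible in the gas phase for 193 pairs: in the conductor-like model of toluene the ranking comes out the same in 183, opposite in none, too close to call in 10; this pair is part of that count. If the pair is a new one of this class, the difference in the gas phase is kept as the estimate in the conductor-like model of toluene, with 0.5 kcal/mol either way covering eight cases out of ten; the lower member stays the lower in 183 of 193 pairs that can be ranked; the 0.2 kcal/mol of a difference compares with 2.9 kcal/mol for a reaction energy on its own: at least double; the 0.5 kcal/mol reflects how the differences scatter, not how accurate the continuum model is. For this pair the rule is off by 0.2 kcal/mol, a miss within the 0.5 kcal/mol that covers eight pairs in ten; and the cyclopropyl member keeps the lower reaction energy from the gas phase to the conductor-like model of toluene.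

How often such an estimate holds was counted on some computed cases of the class; for further cases it may hold less often.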